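Notes for myself on one step. At the reactant end every bond stands as drawn on the left of this reaction: `CN(C)c1ccc([C:5](/[CH:8]=[CH:6]\[CH:7]=[CH2:1])=[O:2])cc1>>CN(C)c1ccc([C:5]2=[CH:8][CH:6]=[CH:7][CH2:1][O:2]2)cc1`. As drawn, from left to right, this step is a 6 pi electrocyclic ring closure.

Reading the left side: a benzene ring carries a dimethylamino group and, across the ring from it, the carbonyl carbon C5. C5 is double-bonded to O2 and single-bonded to C8. From C8 a chain runs on: C8 double to C6, C6 single to C7, C7 double to C1. C8, C6 and C7 each carry one hydrogen, and C1 is a methylene end. So O2 stands at one end of an open run of alternating double and single bonds, and C1 stands at the other.

The right side has a six-membered ring with one oxygen in it. Going round that ring: O2 to C5, C5 double to C8, C8 to C6, C6 double to C7, C7 to C1, C1 back to O2. The benzene ring stays on C5.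

Going from left to right, one bond forms: C1-O2, which closes the ring. The drawing also moves the double bonds. C5-O2 drops to a single bond, and C8-C5 rises to a double bond. C6-C8 drops to a single bond, and C7-C6 rises to a double bond. C1-C7 drops to a single bond.

Conventions for these notes come next. By bond order is meant the Wiberg bond order in the IAO basis. What follows is electronic energy at B3LYP-D3(BJ)/def2-SVP in the gas phase, with each barrier counted from the minimum at the reactant end of the path, wherever nothing else is named. The path has a single stage.

Now the walk from the reactant end toward the product end. Where does the transition state lie? The transition state lies at 44% of the stretch of the path in which the bonds change. The bond to look at there is C1-O2. 44% into the stretch of the path in which the bonds change, the electronic energy at B3LYP-D3(BJ)/def2-SVP in the gas phase stands at 17.3 kcal/mol above the minimum at the reactant end of the path; C1-O2 is 1.97 Å long (bond order 0.38).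

How high is the barrier? The climb comes out as a barrier of 17.3 kcal/mol in electronic energy above the minimum at the reactant end of the path at B3LYP-D3(BJ)/def2-SVP in the gas phase. Beside it stands a barrier of 17.7 kcal/mol in electronic energy above the minimum at the reactant end of the path at ωB97M-V/def2-TZVP//B3LYP-D3(BJ)/def2-SVP in the gas phase.

How far has the bond change come at the transition state? Judged by how far the bond change has come at the transition state, 38% (under 40% early, over 60% late), the transition state is early; the per cent of the stretch says where it lies on the way, which is another measure.

At what point of the stretch is C1-O2 midway through its change? C1-O2 has made half of its change by 53% of the stretch of the path in which the bonds change.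

Then look at C1-O2 again. 98% into the stretch of the path in which the bonds change, the electronic energy at B3LYP-D3(BJ)/def2-SVP in the gas phase stands at 2.2 kcal/mol above the minimum at the reactant end of the path; C1-O2 is 1.50 Å long (bond order 0.88). At 98% of that stretch the path is not yet at its end: the energy there lies 6.1 kcal/mol above the minimum at the product end of the path. The calculation gives a reaction energy of -3.9 kcal/mol in electronic energy between the minima at the two ends of the path at B3LYP-D3(BJ)/def2-SVP in the gas phase.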